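How high is the barrier of the step `C/[CH:2]=[N+:6](/C)[O-:1].FC[C:5]#[CH:9]>>C[C@H:2]1[N:6](C)[O:1][CH:9]=[C:5]1CF` at three levels of theory, and what does each change of level do to it?

The ring of atoms in which the bonds change at the saddle point has five members: O1, N6, C2, C5 and C9. In the molecule on the left, C2 carries a methyl group and a hydrogen and is joined to N6 by a double bond. N6 carries another methyl group and a positive formal charge, and O1, bonded to N6, carries a negative formal charge. In its partner, C5 and C9 share a triple bond; C5 carries a fluoromethyl group and C9 a hydrogen. Two bonds form, C2-C5 and O1-C9. C2-N6 drops to a single bond, and C5-C9 is drawn as a double bond on the product side. As drawn, from left to right, this step is a 1,3-dipolar cycloaddition of a nitrone to an alkyne.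

The saddle point and the minima on both sides were optimised at B3LYP-D3(BJ)/def2-SVP, in gas phase. The levels B3LYP/6-31G(d) and PBE0-D3(BJ)/def2-SVP are single points on those structures. What does moving to each of these two do to the barrier? How high is the barrier at each of the three? And what becomes of the reaction energy?

Energies are given in electronic energy at B3LYP-D3(BJ)/def2-SVP in the gas phase and a barrier is counted from the separated molecules, unless something else is named.

Start with the level whose name opens like that of the geometry's own: in electronic energy in the gas phase, the change from B3LYP-D3(BJ)/def2-SVP to B3LYP/6-31G(d)//B3LYP-D3(BJ)/def2-SVP raises the barrier, counted from the separated molecules, by 6.2 kcal/mol. Then take the level that carries another name at the front and keeps the basis-set name at the back: in electronic energy in the gas phase, the change from B3LYP-D3(BJ)/def2-SVP to PBE0-D3(BJ)/def2-SVP//B3LYP-D3(BJ)/def2-SVP lowers the barrier, counted from the separated molecules, by 1.4 kcal/mol.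

Now the barriers themselves, in that order: level after level on the same structures (the saddle point and the minima on both sides, from B3LYP-D3(BJ)/def2-SVP), the barrier in electronic energy above the separated molecules in the gas phase reads 5.6 kcal/mol at B3LYP-D3(BJ)/def2-SVP, 11.8 kcal/mol at B3LYP/6-31G(d) and 4.2 kcal/mol at PBE0-D3(BJ)/def2-SVP.

The same three levels can be asked about the step as a whole, from the two separate molecules on the left to the molecule on the right. The calculation gives a reaction energy of -51.7 kcal/mol in electronic energy between the separate, relaxed molecules of the two sides at B3LYP-D3(BJ)/def2-SVP in the gas phase. Next comes a reaction energy of -47.3 kcal/mol in electronic energy between the separate, relaxed molecules of the two sides at B3LYP/6-31G(d)//B3LYP-D3(BJ)/def2-SVP in the gas phase. The series closes with a reaction energy of -58.6 kcal/mol in electronic energy between the separate, relaxed molecules of the two sides at PBE0-D3(BJ)/def2-SVP//B3LYP-D3(BJ)/def2-SVP in the gas phase.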